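We start with what sits where in the drawing: `c1ccc([C:4]#[N+:6][S-:3])cc1.CS(=O)(=O)/[CH:9]=[CH:5]/C>>CS(=O)(=O)[C@@H:9]1[S:3][N:6]=[C:4](c2ccccc2)[C@H:5]1C`. In the first molecule C4 carries the phenyl ring and a triple bond to N6. N6 carries the positive charge and is bonded to S3, which carries the negative charge. In the second molecule C9 carries the methylsulfonyl group, C5 carries the methyl group, and a double bond joins the two.

As drawn, from left to right, this step is a 1,3-dipolar cycloaddition of a nitrile sulfide to an alkene.

So C4-C5 forms and S3-C9 forms. C4-N6 drops to a double bond, and C5-C9 drops to a single bond. The product is a five-membered ring holding sulfur, nitrogen and three carbons.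

What should this cost? The forecaster reasoned that the dipole was fragile and high in energy. The methyl group on C5 should add a little to the barrier. The sulfone should lower it through a strong orbital match with the alkene. The transition state should come early on the path. For the overall change, the forecaster reasoned that a weak pi bond and an unstable dipole would give way to two sigma bonds and a conjugated imine in a ring. It expected the sulfur-nitrogen and carbon-sulfur bonds to temper the gain, and it expected the loss of the unstable dipole to outweigh that.

Now we fix our convention: what follows is electronic energy at ωB97M-V/def2-TZVP on geometries from B3LYP-D3(BJ)/def2-SVP in the gas phase, with each barrier counted from the separated molecules, wherever nothing else is named. The calculation finds a 7.8 kcal/mol barrier at ωB97M-V/def2-TZVP//B3LYP-D3(BJ)/def2-SVP in the gas phase, in electronic energy, above the separated molecules. The blind forecast of 11.0 kcal/mol for the barrier in electronic energy above the separated molecules at ωB97M-V/def2-TZVP//B3LYP-D3(BJ)/def2-SVP in the gas phase turned out 3.2 kcal/mol too high.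

We go through the kinds of energy one at a time. Next on the board is an 8.7 kcal/mol barrier at ωB97M-V/def2-TZVP//B3LYP-D3(BJ)/def2-SVP in the gas phase, in electronic energy with zero-point energy, above the separated molecules. The enthalpy of activation is the enthalpy difference between the saddle point and the starting molecules, which takes in the zero-point energy, the thermal energy of motion and the pressure-volume term. For this step we write an 8.3 kcal/mol barrier at ωB97M-V/def2-TZVP//B3LYP-D3(BJ)/def2-SVP in the gas phase, in enthalpy, above the separated molecules. Free energy brings a 21.5 kcal/mol barrier at ωB97M-V/def2-TZVP//B3LYP-D3(BJ)/def2-SVP in the gas phase, in free energy (harmonic, 1 atm), above the separated molecules. The treatment of the low modes gives a 22.6 kcal/mol barrier at ωB97M-V/def2-TZVP//B3LYP-D3(BJ)/def2-SVP in the gas phase, in free energy (low modes after Grimme, 1 atm), above the separated molecules. The standard state comes next, with a 19.6 kcal/mol barrier at ωB97M-V/def2-TZVP//B3LYP-D3(BJ)/def2-SVP in the gas phase, in free energy (harmonic, 1 M), above the separated molecules. Both changes at once leave us with a 20.7 kcal/mol barrier at ωB97M-V/def2-TZVP//B3LYP-D3(BJ)/def2-SVP in the gas phase, in free energy (low modes after Grimme, 1 M), above the separated molecules.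

Now we move the zero. The two molecules also form a complex, a minimum at the reactant end of the path. From that minimum we read an 18.4 kcal/mol barrier at ωB97M-V/def2-TZVP//B3LYP-D3(BJ)/def2-SVP in the gas phase, in electronic energy, above the complex of the two partners. The same zero carries a 20.9 kcal/mol barrier at ωB97M-V/def2-TZVP//B3LYP-D3(BJ)/def2-SVP in the gas phase, in free energy (harmonic, 1 atm), above the complex of the two partners.

We also want the distance between the two zeros. Counted from the complex of the two partners the barrier in electronic energy at B3LYP-D3(BJ)/def2-SVP in the gas phase is 14.8 kcal/mol higher than counted from the separated molecules. The depth of the complex is no sharp number here: in a double-zeta basis close partners borrow each other's basis functions, and that lowers both the complex and the transition state by a few kcal/mol against the separated molecules.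

Now the far end of the path, where the ring stands.

We write a reaction energy of -53.1 kcal/mol at ωB97M-V/def2-TZVP//B3LYP-D3(BJ)/def2-SVP in the gas phase, in electronic energy, between the separate, relaxed molecules of the two sides.

The blind forecast of -42.0 kcal/mol for the reaction energy in electronic energy between the separate, relaxed molecules of the two sides at ωB97M-V/def2-TZVP//B3LYP-D3(BJ)/def2-SVP in the gas phase turned out 11.1 kcal/mol too high.

We also have a reaction energy of -28.5 kcal/mol at B3LYP-D3(BJ)/def2-SVP in the gas phase, in electronic energy, between the minima at the two ends of the path.

The calculation adds a reaction energy of -38.9 kcal/mol at ωB97M-V/def2-TZVP//B3LYP-D3(BJ)/def2-SVP in the gas phase, in electronic energy, between the minima at the two ends of the path.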